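Which bonds change in this step, and what does its barrier read in two kinds of calculation?

Look at what sits on and next to the reacting atoms in `C/[N:2]=[C:6](\C)[O:1][c:5]1ccccc1-c1ccoc1>>C[N:2]([C:6](C)=[O:1])[c:5]1ccccc1-c1ccoc1`. The step drawn here, read from left to right, is a Chapman rearrangement.

In the reactant, C5 is a carbon of a six-membered benzene ring, and the ring carbon next to it carries a five-membered furan ring, joined through a carbon that does not touch the furan oxygen. O1 sits on C5 and links that aryl group to C6. C6 bears a methyl group and is double-bonded to N2, and N2 bears a methyl group of its own. The molecule is an aryl imidate, and a chain of atoms runs C5, O1, C6, N2, with the aryl carbon at one end and the nitrogen at the other. In the reactant, N2 has no bond to C5; O1 and C6 stand between them.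

Only one molecule takes part. Reactant and product are isomers, and neither structure carries a formal charge. The furan ring and the two methyl groups hold none of the bonds that change.

Four bonds change in this step. C5-O1 breaks, and C5-N2 forms in its place, so the aryl group passes from oxygen to nitrogen. O1-C6 rises to a double bond, and C6-N2 drops to a single bond. The product is a tertiary amide: N2 now bears the aryl group, and C6 is now a carbonyl carbon.

Gas phase, electronic energies, barriers from the reactant at its lowest located minimum; the geometries come from B3LYP-D3(BJ)/def2-SVP. This step's barrier reads 40.0 kcal/mol at B3LYP-D3(BJ)/def2-SVP and 40.1 kcal/mol at B3LYP-D3(BJ)/def2-TZVP, a move by +0.1 kcal/mol. Over 117 steps of the class, computed alike, that change has a median of -0.5 kcal/mol; its middle eight tenths run from -1.8 kcal/mol to +0.1 kcal/mol: this step lies at the upper edge of that span. A small median move, -0.5 kcal/mol: what counts on a next step of this class computed alike is the allowance, 1.3 kcal/mol around the barrier at B3LYP-D3(BJ)/def2-SVP with the median added: it held in eight of ten or more of these steps. This step's own sum, 39.5 kcal/mol, misses its barrier at B3LYP-D3(BJ)/def2-TZVP by 0.6 kcal/mol: within the allowance; without the median added the miss is 0.1 kcal/mol; this step is one of the 117 steps counted.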